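`Br[c:5]1o[cH:3][cH:8][cH:1]1.Fc1ccc([CH:6]=[O:4])cc1`

I have to make two bonds, C5-C6 and C3-O4, in `Br[c:5]1o[cH:3][cH:8][cH:1]1.Fc1ccc([CH:6]=[O:4])cc1>>Fc1ccc([C@H:6]2[C@@:5]3(Br)O[C@H:3]([CH:8]=[CH:1]3)[O:4]2)cc1`. No bond has to break outright. I read the atoms. C5 is the ring carbon that carries the bromine, and C3 is the ring carbon on the far side of the ring oxygen. C6 is the aldehyde carbon, O4 is its oxygen, and the fluorinated benzene ring stays on C6. Now the bonds that change their order in the drawing. C6-O4 drops to a single bond. C5-C1 drops to a single bond, and C8-C3 drops to a single bond as well. C1-C8 rises to a double bond. The ring oxygen stays on C5 and C3 and ends up as a bridge. The product has a new six-membered ring, running through C5, C6, O4, C3, C8 and C1.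

The step drawn here, read from left to right, is a hetero-Diels-Alder reaction of a diene with a heterodienophile.

The saddle point is exo, and there the reacting atoms form a ring of six atoms. That saddle point and the minima on both sides were optimised at B3LYP-D3(BJ)/def2-SVP. Every other level is a single point on those geometries. So I have three questions. What barrier does each single point give? How far does each one stand from the value at the geometry's own level? And what happens to the reaction energy?

Unless something else is named, barriers are counted from the separated molecules and given in electronic energy, in the gas phase, at B3LYP-D3(BJ)/def2-SVP. My starting value is a barrier of 24.8 kcal/mol above the separated molecules, in electronic energy at B3LYP-D3(BJ)/def2-SVP in the gas phase. I take the first single point and have a barrier of 26.7 kcal/mol above the separated molecules, in electronic energy at M06-2X/def2-TZVP//B3LYP-D3(BJ)/def2-SVP in the gas phase. The second single point brings a barrier of 23.6 kcal/mol above the separated molecules, in electronic energy at PBE0-D3(BJ)/def2-TZVP//B3LYP-D3(BJ)/def2-SVP in the gas phase. The third leaves me with a barrier of 25.6 kcal/mol above the separated molecules, in electronic energy at ωB97M-V/def2-TZVP//B3LYP-D3(BJ)/def2-SVP in the gas phase.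

Now the two ends of the path. I begin with a reaction energy that comes to 8.2 kcal/mol between the separate, relaxed molecules of the two sides, in electronic energy at B3LYP-D3(BJ)/def2-SVP in the gas phase. For the first single point I note a reaction energy that comes to 5.0 kcal/mol between the separate, relaxed molecules of the two sides, in electronic energy at M06-2X/def2-TZVP//B3LYP-D3(BJ)/def2-SVP in the gas phase. The second has a reaction energy that comes to 3.2 kcal/mol between the separate, relaxed molecules of the two sides, in electronic energy at PBE0-D3(BJ)/def2-TZVP//B3LYP-D3(BJ)/def2-SVP in the gas phase. The third has a reaction energy that comes to 2.5 kcal/mol between the separate, relaxed molecules of the two sides, in electronic energy at ωB97M-V/def2-TZVP//B3LYP-D3(BJ)/def2-SVP in the gas phase.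

That leaves the shifts in the barrier, and I keep the same sequence of levels. I start with the first single point: in electronic energy in the gas phase, the change from B3LYP-D3(BJ)/def2-SVP to M06-2X/def2-TZVP//B3LYP-D3(BJ)/def2-SVP raises the barrier, counted from the separated molecules, by 1.9 kcal/mol. I go on to the second: in electronic energy in the gas phase, the change from B3LYP-D3(BJ)/def2-SVP to PBE0-D3(BJ)/def2-TZVP//B3LYP-D3(BJ)/def2-SVP lowers the barrier, counted from the separated molecules, by 1.2 kcal/mol. I close with the third: in electronic energy in the gas phase, the change from B3LYP-D3(BJ)/def2-SVP to ωB97M-V/def2-TZVP//B3LYP-D3(BJ)/def2-SVP moves the barrier, counted from the separated molecules, by 0.8 kcal/mol: the two values count as about the same.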